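`CC(=O)[N-:9][N+:6](C)=[CH2:3].C[C:5]#[C:4]CO`

Note to self, the bonds to settle for this step: C3-C4 and N9-C5 to make, none to break outright, in `CC(=O)[N-:9][N+:6](C)=[CH2:3].C[C:5]#[C:4]CO>>CC(=O)[N:9]1[N:6](C)[CH2:3][C:4](CO)=[C:5]1C`. The step drawn here, read from left to right, is a 1,3-dipolar cycloaddition of an azomethine imine to an alkyne.

The left side holds two molecules. The azomethine imine `[CH2:3]=[N+:6](C)[N-:9]C(C)=O` is a chain of three atoms, C3, N6 and N9. C3 is a methylene end, joined by a double bond to N6, and N6 carries the formal plus charge and a methyl group. N9 carries the formal minus charge and an acetyl group. In the alkyne `C[C:5]#[C:4]CO`, C4 and C5 share the triple bond, C4 carries a hydroxymethyl group, and C5 carries a methyl group.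

The right side is one neutral molecule, `CC(=O)[N:9]1[C:5](C)=[C:4](CO)[CH2:3][N:6]1C`, built on a five-membered ring. New bond C3-C4 ties the methylene end to the alkyne carbon with the hydroxymethyl group. New bond N9-C5 ties the acetyl-bearing nitrogen to the alkyne carbon with the methyl group. C3-N6 drops to a single bond, and C4-C5 drops to a double bond, the one double bond in the ring. N9 has three neighbours on this side: N6, C5 and the acetyl carbon.

By reaction energy is meant the difference between the separate, relaxed molecules of the two sides; the geometries come from B3LYP-D3(BJ)/def2-SVP and stay the same at both levels; electronic energies in the gas phase are used throughout. The reaction energy of this step is -55.2 kcal/mol at B3LYP/def2-SVP, -64.6 kcal/mol at B3LYP-D3(BJ)/def2-SVP: a shift of -9.4 kcal/mol. Among the 137 steps counted for this class, the median shift is -7.9 kcal/mol and eight of ten fall between -9.4 kcal/mol and -6.8 kcal/mol; among those counted, this step lies at the lower end of that span. For a further step in this class, its reaction energy at B3LYP/def2-SVP less 7.9 kcal/mol stands for the one at B3LYP-D3(BJ)/def2-SVP, give or take 1.5 kcal/mol (how far that span reaches from its median); the margin tells how well the one level can stand in for the other in this class, not how accurate either is. For this step the rule yields -55.2 kcal/mol less 7.9 kcal/mol, that is -63.1 kcal/mol; the value computed at B3LYP-D3(BJ)/def2-SVP is -64.6 kcal/mol, 1.5 kcal/mol away, inside the margin.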